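Look at what sits on the reacting atoms in `N=[C:8]=[CH:3][N:4]=[C:5](N)N>>[H]/N=[C:8]1/[CH:3]=[N:4][C:5]1(N)N`: C5 carries two amino groups, C8 carries a nitrogen with one hydrogen, and C3 carries one hydrogen. The steps classed with this one are steps that start from one molecule, taken from a public data set and computed anew; they share one pattern of bonds with it: a carbon-carbon bond forms, a carbon-nitrogen single bond becomes a double bond, a carbon-carbon double bond becomes a single bond and a carbon-nitrogen double bond becomes a single bond. The class takes in which changing bonds share an atom and leaves out all else in a structure; in size the members go up to 10 non-hydrogen atoms.

What do you have in front of you? You have one open-chain molecule. Its terminal nitrogen is doubly bonded to C8, and C8 is doubly bonded to C3, which gives a run of two adjacent double bonds. C3 is joined by a single bond to N4, and N4 by a double bond to C5, the carbon with the two amino groups. N4 bears no hydrogen. Which atoms of the chain meet? C5 and C8 do. How many bonds form? One: C5-C8 forms. C3-C8 drops to a single bond, C3-N4 rises to a double bond, and C5-N4 drops to a single bond. What is new in the product? A ring closes through C8, C3, N4 and C5. C5 now bears two ring bonds beside its amino groups, C8 bears its nitrogen as a double bond outside the ring, and N4 bears two ring bonds.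

The two barriers are taken from the minimum at the reactant end of the path; one level serves throughout, B3LYP-D3(BJ)/def2-SVP in the gas phase, for geometries and harmonic frequencies too; in this class one molecule passes through the saddle point. A barrier with zero-point energy is the electronic barrier plus the change in the energy that vibrations retain at absolute zero. -1.0 kcal/mol: that is the correction of this step, whose barrier is 42.0 kcal/mol in electronic energy and 41.0 kcal/mol with zero-point energy. 190 steps of the class are counted: their median correction is -0.9 kcal/mol, and four of five run from -1.7 kcal/mol to -0.4 kcal/mol; this step's correction lies inside that range. With 0.9 kcal/mol taken off, the electronic barrier met the barrier with zero-point energy within 0.8 kcal/mol in at least four of five counted steps; the same serves for a further step of the class. Here: 42.0 kcal/mol less 0.9 kcal/mol leaves 41.1 kcal/mol, against 41.0 kcal/mol computed: 0.1 kcal/mol apart, inside the margin.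

How often such an estimate holds was counted on some computed cases of the class; for further cases it may hold less often.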